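The bonds to be made and broken are read from the labelled reaction `C/[CH:9]=[CH:2]/[CH:6]=[CH:8]/Cl.N#C[C:7]#[CH:5]>>C[C@@H:9]1[CH:2]=[CH:6][C@H:8](Cl)[CH:5]=[C:7]1C#N`. The step drawn here, read from left to right, is a Diels-Alder reaction with an alkyne as the dienophile. The diene is a chain of four carbons, C9, C2, C6 and C8, with one double bond between C9 and C2 and another between C6 and C8, both drawn trans. Its two ends carry different substituents: C9 bears a methyl group and one hydrogen, and C8 bears a chlorine atom and one hydrogen. C2 and C6 each bear one hydrogen. The alkyne has a triple bond between C7 and C5; C7 bears the cyano group and C5 bears one hydrogen. Two bonds form and none breaks. The new bond C9-C7 joins the methyl-bearing end of the diene to the cyano-bearing carbon of the alkyne. The new bond C8-C5 joins the chlorine-bearing end of the diene to the hydrogen-bearing carbon of the alkyne. Four further bonds change their order in the same step: C9-C2 drops to a single bond, C6-C8 drops to a single bond, C2-C6 rises to a double bond, and C7-C5 drops to a double bond. At the saddle point the reacting atoms form a ring of six atoms. The product contains a new six-membered carbon ring. In it, C9 and C8 are saturated stereocentres that keep their methyl group and chlorine atom, while the cyano group stays on the alkene carbon C7, outside the ring.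
Gas phase, electronic energies, barriers from the separated molecules; the geometries come from B3LYP-D3(BJ)/def2-SVP. -8.5 kcal/mol: by so much this step's barrier moves from B3LYP/def2-SVP, 19.7 kcal/mol, to B3LYP-D3(BJ)/def2-SVP, 11.2 kcal/mol. Its class, 78 steps computed alike, has a median of -8.5 kcal/mol for that change, with eight of ten from -9.8 kcal/mol to -7.3 kcal/mol: this step lies inside that span. A next step of this class computed alike: its barrier at B3LYP/def2-SVP plus the class's median, give or take 1.3 kcal/mol, is what to expect at B3LYP-D3(BJ)/def2-SVP: it held in eight of ten or more of these steps. Held against this step: the sum, 11.2 kcal/mol, lies 0.0 kcal/mol from the barrier at B3LYP-D3(BJ)/def2-SVP, 11.2 kcal/mol: inside the allowance. On the same geometries the more reliable ωB97M-V/def2-TZVP gives this step a barrier of 18.7 kcal/mol.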